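`C/[CH:4]=[CH:8]/[CH2:7][O:1]/[CH:2]=[CH:3]/c1ccc([N+](=O)[O-])cc1`

Student: People quote "the barrier" of a step as if it were one number; what does it mean for this rearrangement?

Tutor: Begin with the ring of six atoms in which the bonds change, O1, C2, C3, C4, C8 and C7, in `C/[CH:4]=[CH:8]/[CH2:7][O:1]/[CH:2]=[CH:3]/c1ccc([N+](=O)[O-])cc1>>C[C@H:4]([CH:8]=[CH2:7])[C@H:3](c1ccc([N+](=O)[O-])cc1)[CH:2]=[O:1]`. As drawn, from left to right, this step is a Claisen-type [3,3]-sigmatropic rearrangement of an allyl vinyl or allyl aryl ether, sulfide or amine. In the reactant, O1 links C7 to C2, the nitrophenyl ring stands on C3, and the methyl group stands on C4. Read across the arrow: C3-C4 forms and O1-C7 breaks. C2-O1 rises to a double bond, and so does C7-C8. C3-C2 drops to a single bond, and so does C8-C4. At the saddle point these six atoms lie in a chair.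

One saddle point, then, but several questions. How high is it? From which minimum is the height counted? What happens to that height at another level of theory, and in another medium?

Let us fix a convention. Unless something else is named, barriers are counted from the reactant at its lowest located minimum and given in electronic energy, in the gas phase, at ωB97M-V/def2-TZVP//B3LYP-D3(BJ)/def2-SVP. Counted in this way, the calculation finds a barrier of 31.1 kcal/mol above the reactant at its lowest located minimum, in electronic energy at ωB97M-V/def2-TZVP//B3LYP-D3(BJ)/def2-SVP in the gas phase.

Now the starting point. The path that runs down from the saddle point ends on the reactant side in a minimum, and that minimum is a starting point of its own. From there, the same saddle point has a barrier of 30.3 kcal/mol above the minimum at the reactant end of the path, in electronic energy at ωB97M-V/def2-TZVP//B3LYP-D3(BJ)/def2-SVP in the gas phase.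

What about the level of theory? With the saddle point and the minima on both sides kept as optimised at B3LYP-D3(BJ)/def2-SVP, the barrier in electronic energy above the reactant at its lowest located minimum in the gas phase comes to 25.0 kcal/mol at B3LYP-D3(BJ)/def2-SVP, 23.4 kcal/mol at B3LYP-D3(BJ)/6-31G(d), 32.4 kcal/mol at M06-2X/6-31G(d), 27.5 kcal/mol at PBE0-D3(BJ)/def2-TZVP and 31.1 kcal/mol at ωB97M-V/def2-TZVP.

Each of these can also be held against the level at which the geometries were optimised. Take the three shifts one at a time. Set against B3LYP-D3(BJ)/def2-SVP, B3LYP-D3(BJ)/6-31G(d)//B3LYP-D3(BJ)/def2-SVP lowers the barrier, counted from the reactant at its lowest located minimum, by 1.6 kcal/mol; both barriers are in electronic energy in the gas phase. Next, set against B3LYP-D3(BJ)/def2-SVP, M06-2X/6-31G(d)//B3LYP-D3(BJ)/def2-SVP raises the barrier, counted from the reactant at its lowest located minimum, by 7.4 kcal/mol; both barriers are in electronic energy in the gas phase. Then, set against B3LYP-D3(BJ)/def2-SVP, PBE0-D3(BJ)/def2-TZVP//B3LYP-D3(BJ)/def2-SVP raises the barrier, counted from the reactant at its lowest located minimum, by 2.5 kcal/mol; both barriers are in electronic energy in the gas phase.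

Last comes the medium, with two continuum models for each of two solvents. Acetonitrile comes up here: at B3LYP-D3(BJ)/def2-SVP, in electronic energy, a conductor-like polarizable continuum model of acetonitrile in place of the gas phase lowers the barrier, counted from the reactant at its lowest located minimum, by 1.3 kcal/mol. Its second model adds this: at B3LYP-D3(BJ)/def2-SVP, in electronic energy, the SMD (solvation model based on density) continuum model of acetonitrile in place of the gas phase moves the barrier, counted from the reactant at its lowest located minimum, by 0.4 kcal/mol: the two values count as about the same. Turning to toluene, at B3LYP-D3(BJ)/def2-SVP, in electronic energy, a conductor-like polarizable continuum model of toluene in place of the gas phase moves the barrier, counted from the reactant at its lowest located minimum, by 0.7 kcal/mol: the two values count as about the same. With its second model, at B3LYP-D3(BJ)/def2-SVP, in electronic energy, the SMD (solvation model based on density) continuum model of toluene in place of the gas phase moves the barrier, counted from the reactant at its lowest located minimum, by 0.2 kcal/mol: the two values count as about the same.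

And where does the step lead? It ends at the aldehyde, with its new C3-C4 bond. The step has a -12.5 kcal/mol reaction energy between the minima at the two ends of the path, in electronic energy at ωB97M-V/def2-TZVP//B3LYP-D3(BJ)/def2-SVP in the gas phase. It also has a -8.1 kcal/mol reaction energy between the minima at the two ends of the path, in electronic energy at B3LYP-D3(BJ)/def2-SVP in the gas phase.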